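In the reaction `c1ccc(-[n:4]2[n:5][n:7][c:1](-c3ccncc3)[n:2]2)cc1>>c1ccc([N-:4][N+:2]#[C:1]c2ccncc2)cc1.[N:5]#[N:7]`, a phenyl ring sits on N4 and a pyridine ring sits on C1, bound there through the ring carbon para to the pyridine nitrogen.

The step drawn here, read from left to right, is a loss of dinitrogen from a 2-substituted tetrazole to a nitrile imine.

What is the molecule on the left? It is one neutral molecule with three rings. The central ring has five members, four nitrogens and one carbon, in the sequence N4, N5, N7, C1, N2. N4 carries the phenyl ring and has N5 and N2 as its ring neighbours. C1 stands between N7 and N2. N2, N5 and N7 carry no substituent.

What stands on the right? There are two molecules. One is dinitrogen, made up of N5 and N7. The other is an open chain with the phenyl ring at one end and the pyridine ring at the other, and N4, N2 and C1 in sequence between them.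

Which bonds are gone? Two bonds break, C1-N7 and N4-N5, and the five-membered ring is open on the product side.

Which bonds are new? No pair of atoms is newly joined. Among the atoms already bonded, C1-N2 is drawn as a triple bond on the product side, and N5-N7 is drawn as a triple bond too.

What do the reacting atoms carry on the product side? N4 bears a formal negative charge and N2 a formal positive charge, on neighbouring atoms of a neutral molecule. C1 has two neighbours, N2 and a carbon of the pyridine ring.

By reaction energy is meant the difference between the separate, relaxed molecules of the two sides; the geometries come from B3LYP-D3(BJ)/def2-SVP and stay the same at both levels; electronic energies in the gas phase are used throughout. At B3LYP/def2-SVP this step's reaction energy is 17.3 kcal/mol; at B3LYP-D3(BJ)/def2-SVP it is 21.6 kcal/mol: the reaction energy shifts by +4.3 kcal/mol. Within the class, over 274 counted steps, the median shift is +3.6 kcal/mol, with eight of ten between +2.9 kcal/mol and +4.3 kcal/mol; among those counted, this step lies at the upper end of that span. As to a further step of the class, add 3.6 kcal/mol to the value at B3LYP/def2-SVP, and the result estimates that step's reaction energy at B3LYP-D3(BJ)/def2-SVP, with a margin of 0.7 kcal/mol, as far as that span reaches from the median; the margin is on the shift between the two levels alone, not on how accurate either level is. Worked on this step, 17.3 kcal/mol plus 3.6 kcal/mol makes 20.9 kcal/mol; at B3LYP-D3(BJ)/def2-SVP the calculation gives 21.6 kcal/mol, a gap of 0.7 kcal/mol, inside the margin.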